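`COC[C:4](=O)[O:2]/[CH:6]=[CH:1]\[C:9](C)=[O:5]`

A: Start with the drawing. C4 is an ester carbonyl carbon that bears a methoxymethyl group and sits on O2. O2 stands on C6, C6 is double-bonded to C1, and C1 is joined to C9, a ketone carbon with a methyl group and the oxygen O5.

B: And the step as drawn?

A: `COC[C:4](=O)[O:2]/[CH:6]=[CH:1]\[C:9](C)=[O:5]>>COC[C:4](=O)[O:5]/[C:9](C)=[CH:1]\[CH:6]=[O:2]`

B: So what changes?

A: O5-C4 forms and O2-C4 breaks. C6-O2 rises to a double bond and O5-C9 drops to a single bond. C9-C1 gains double-bond character and C1-C6 drops to a single bond. As drawn, from left to right, this step is a 1,5-shift of an acyl group between the two oxygens of an enol ester of a 1,3-dicarbonyl compound.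

B: What would one expect of the climb, from the structures alone?

A: The forecaster reasoned that O2-C4 must stretch before the new bond is well formed. It reasoned that C4 would become a tetrahedral-like centre at the saddle point. The forecaster argued that the ester carbonyl would help by accepting electron density from the lone pair on O5. The forecaster judged that the methoxymethyl group would make C4 a bit more electrophilic and lower the barrier slightly.

B: And the balance between the two sides?

A: The forecaster reasoned that the product should gain a more substituted double bond at C9. It reasoned that the ketone carbonyl of the reactant should be more stable than the aldehyde carbonyl of the product. The forecaster concluded that these effects would nearly cancel and leave the step very slightly uphill.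

B: How high is the climb, then?

A: First the convention: barriers are counted from the reactant at its lowest located minimum; unless something else is named they are given in electronic energy, in the gas phase, at ωB97M-V/def2-TZVP//B3LYP-D3(BJ)/def2-SVP. The calculation finds a 16.2 kcal/mol barrier in electronic energy above the reactant at its lowest located minimum at ωB97M-V/def2-TZVP//B3LYP-D3(BJ)/def2-SVP in the gas phase. The blind forecast of 30.0 kcal/mol for the barrier in electronic energy above the reactant at its lowest located minimum at ωB97M-V/def2-TZVP//B3LYP-D3(BJ)/def2-SVP in the gas phase lies 13.8 kcal/mol over the calculated value.

B: Where else can the count start?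

A: The path itself offers a 14.9 kcal/mol barrier in electronic energy above the minimum at the reactant end of the path at ωB97M-V/def2-TZVP//B3LYP-D3(BJ)/def2-SVP in the gas phase.

B: And other levels on the same geometries?

A: The barrier in electronic energy above the reactant at its lowest located minimum in the gas phase, always with the saddle point and the minima on both sides as optimised at B3LYP-D3(BJ)/def2-SVP, comes to 14.0 kcal/mol at B3LYP-D3(BJ)/def2-SVP, 18.3 kcal/mol at M06-2X/def2-TZVP, 14.6 kcal/mol at PBE0-D3(BJ)/def2-TZVP, 17.1 kcal/mol at ωB97X-D/def2-SVP and 16.2 kcal/mol at ωB97M-V/def2-TZVP.

B: What are the shifts from the level of the geometry?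

A: Going from B3LYP-D3(BJ)/def2-SVP to M06-2X/def2-TZVP//B3LYP-D3(BJ)/def2-SVP, in electronic energy in the gas phase, raises the barrier, counted from the reactant at its lowest located minimum, by 4.3 kcal/mol, and going from B3LYP-D3(BJ)/def2-SVP to ωB97X-D/def2-SVP//B3LYP-D3(BJ)/def2-SVP, in electronic energy in the gas phase, raises the barrier, counted from the reactant at its lowest located minimum, by 3.1 kcal/mol.

B: And the third?

A: Going from B3LYP-D3(BJ)/def2-SVP to PBE0-D3(BJ)/def2-TZVP//B3LYP-D3(BJ)/def2-SVP, in electronic energy in the gas phase, moves the barrier, counted from the reactant at its lowest located minimum, by 0.6 kcal/mol, which counts as about the same.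

B: Now the continuum media.

A: Going from the gas phase to a conductor-like polarizable continuum model of acetonitrile at B3LYP-D3(BJ)/def2-SVP, in electronic energy, moves the barrier, counted from the reactant at its lowest located minimum, by 0.5 kcal/mol, which counts as about the same, and going from the gas phase to the SMD (solvation model based on density) continuum model of acetonitrile at B3LYP-D3(BJ)/def2-SVP, in electronic energy, moves the barrier, counted from the reactant at its lowest located minimum, by 0.2 kcal/mol, which counts as about the same.

B: And the other solvent?

A: Going from the gas phase to a conductor-like polarizable continuum model of toluene at B3LYP-D3(BJ)/def2-SVP, in electronic energy, moves the barrier, counted from the reactant at its lowest located minimum, by 0.3 kcal/mol, which counts as about the same, and going from the gas phase to the SMD (solvation model based on density) continuum model of toluene at B3LYP-D3(BJ)/def2-SVP, in electronic energy, moves the barrier, counted from the reactant at its lowest located minimum, by 0.4 kcal/mol, which counts as about the same.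

B: Where does the step lead?

A: The path closes with a reaction energy of -0.5 kcal/mol in electronic energy between the minima at the two ends of the path at ωB97M-V/def2-TZVP//B3LYP-D3(BJ)/def2-SVP in the gas phase. The calculation also holds a reaction energy of -1.3 kcal/mol in electronic energy between the minima at the two ends of the path at B3LYP-D3(BJ)/def2-SVP in the gas phase. Next comes a reaction energy of 0.7 kcal/mol in electronic energy between the separate, relaxed molecules of the two sides at ωB97M-V/def2-TZVP//B3LYP-D3(BJ)/def2-SVP in the gas phase. The blind forecast of 1.0 kcal/mol for the reaction energy in electronic energy between the separate, relaxed molecules of the two sides at ωB97M-V/def2-TZVP//B3LYP-D3(BJ)/def2-SVP in the gas phase lies 0.3 kcal/mol over the calculated value and counts as a hit.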